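Start with the structures, as you always do. The methyl member begins as `C[C:3]1=[C:4](N)[N:6](C)[C:1](=O)C1`, the hydrogen member as `C[C:3]1=[C:4](N)[NH:6][C:1](=O)C1`. In each you see a ring of five atoms in which N6 is bonded to the carbonyl carbon C1 on one side and to C4 on the other. C4 carries an amino group and is double-bonded to C3, which carries a methyl group. What has to happen? N6-C1 breaks, and C1-C3 forms, so a ring of three carbons closes and N6 is left outside it. C4-C3 drops to a single bond, and N6-C4 rises to a double bond. The reacting atoms form a ring of four atoms at the transition state. For the methyl member the whole step reads `C[C:3]1=[C:4](N)[N:6](C)[C:1](=O)C1>>C[C:3]1(/[C:4](N)=[N:6]/C)C[C:1]1=O`.

Where does the one change sit? It sits on N6 itself, an atom that gives up a bond.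

What would you say with only these drawings in hand? The forecaster reasoned that a methyl group on the nitrogen would tighten the amide bond a little. It thought that the same group would support the emerging imine nitrogen at least as well. The forecaster argued that the methyl group is pinched between the carbonyl oxygen and the amino group, and that opening the ring should free it. That release was expected to be felt already at the transition state. The forecaster expected the methyl member to have the lower barrier.

Now we need energies, and a convention comes with them: unless something else is named, an energy here is an electronic energy at ωB97M-V/def2-TZVP on geometries from B3LYP-D3(BJ)/def2-SVP in the gas phase, and a barrier is counted from the minimum at the reactant end of the path. On the order of the two barriers: the blind forecast that the methyl member would have the lower barrier does not hold: the barrier in electronic energy above the minimum at the reactant end of the path at ωB97M-V/def2-TZVP//B3LYP-D3(BJ)/def2-SVP in the gas phase for the hydrogen member, 64.1 kcal/mol, is lower than that for the methyl member, 66.6 kcal/mol. The calculation gives the step from one member to the other directly: the barrier in electronic energy above the minimum at the reactant end of the path at ωB97M-V/def2-TZVP//B3LYP-D3(BJ)/def2-SVP in the gas phase of the methyl member lies 2.5 kcal/mol above that of the hydrogen member. On the size of the gap: the blind forecast of 1.5 kcal/mol for the gap by which the methyl member would lie below the other, both barriers taken in electronic energy above the minimum at the reactant end of the path at ωB97M-V/def2-TZVP//B3LYP-D3(BJ)/def2-SVP in the gas phase, came out 4.0 kcal/mol too large.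

Next, look at the two transition states. A word on terms: by bond order is meant the Wiberg bond order in the IAO basis, by charge the IAO charge, at B3LYP-D3(BJ)/def2-SVP. As for the position on the path, the transition state is late in both members. The bonds to ask about are N6-C1 and C1-C3, and the calculation finds that the two members are about the same in the C1-C3 distance, the N6-C1 distance, the charge on C1 and the charge on C3, all at the transition state. What about the atom that carries the varied group? On that atom, the charge on N6 at the transition state of the methyl member, -0.38 e, is more positive than that at the transition state of the hydrogen member, -0.55 e.

Where does the step end? According to the calculation, the reaction energy in electronic energy between the minima at the two ends of the path at ωB97M-V/def2-TZVP//B3LYP-D3(BJ)/def2-SVP in the gas phase for the methyl member, 44.5 kcal/mol, is higher than that for the hydrogen member, 41.9 kcal/mol. You can also view each climb on the geometry's own footing. There the calculation gives a 66.1 kcal/mol barrier in electronic energy above the minimum at the reactant end of the path at B3LYP-D3(BJ)/def2-SVP in the gas phase for the methyl member. Beside it stands a 64.0 kcal/mol barrier in electronic energy above the minimum at the reactant end of the path at B3LYP-D3(BJ)/def2-SVP in the gas phase for the hydrogen member.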